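What can be read off the drawing before any energy is asked for? In `CC(=O)[CH:1]=[N+:3]=[N-:5]` the carbon C1 bears an acetyl group and is joined to N3, which in turn is joined to the terminal N5. In `CC/[CH:6]=[CH:2]/C` the carbon C6 bears an ethyl group and C2 a methyl group, set trans across the double bond. C1-C6 forms and N5-C2 forms, so a five-membered ring closes, giving `CC[C@H]1[C@@H](C(C)=O)N=N[C@@H]1C`.

How high would one put the climb from this alone? The forecaster reasoned that the acetyl group makes the diazo compound the electrophilic partner. It thought that the two alkyl groups help the alkene as the nucleophilic one. The forecaster judged that an alkene substituted at both carbons should react with a higher barrier than a terminal one. It reasoned that the s-trans arrangement of the carbonyl against C1-N3 costs some conjugation (probably a mistake, as the diazo ketone is conjugated whether s-cis or s-trans) and would add a penalty. For the reaction energy, the forecaster expected a clearly exothermic ring closure, tempered by the lost stabilisation of the diazo unit and of its acetyl conjugation.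

Which convention has to be fixed before a number means anything? Here it is: unless something else is named, an energy here is an electronic energy at ωB97M-V/def2-TZVP on geometries from B3LYP-D3(BJ)/def2-SVP in the gas phase, and a barrier is counted from the separated molecules. For this saddle point the calculation gives a 20.6 kcal/mol barrier in electronic energy above the separated molecules at ωB97M-V/def2-TZVP//B3LYP-D3(BJ)/def2-SVP in the gas phase. On the climb: the blind forecast of 17.5 kcal/mol for the barrier in electronic energy above the separated molecules at ωB97M-V/def2-TZVP//B3LYP-D3(BJ)/def2-SVP in the gas phase came out 3.1 kcal/mol too low. The ring closure itself comes with a reaction energy of -31.3 kcal/mol in electronic energy between the separate, relaxed molecules of the two sides at ωB97M-V/def2-TZVP//B3LYP-D3(BJ)/def2-SVP in the gas phase. The blind forecast of -26.0 kcal/mol for the reaction energy in electronic energy between the separate, relaxed molecules of the two sides at ωB97M-V/def2-TZVP//B3LYP-D3(BJ)/def2-SVP in the gas phase came out 5.3 kcal/mol too high.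

From where else can the count start? The two partners form a complex, and from it the same saddle point shows a 25.5 kcal/mol barrier in electronic energy above the complex of the two partners at ωB97M-V/def2-TZVP//B3LYP-D3(BJ)/def2-SVP in the gas phase.

What do other levels make of the same geometries? Side by side, the barrier in electronic energy above the separated molecules in the gas phase, always with the saddle point and the minima on both sides as optimised at B3LYP-D3(BJ)/def2-SVP, comes to 16.4 kcal/mol at B3LYP-D3(BJ)/def2-SVP, 24.0 kcal/mol at B3LYP/6-31G(d), 19.4 kcal/mol at ωB97X-D/def2-SVP and 20.6 kcal/mol at ωB97M-V/def2-TZVP. As a shift, set against B3LYP-D3(BJ)/def2-SVP, B3LYP/6-31G(d)//B3LYP-D3(BJ)/def2-SVP raises the barrier, counted from the separated molecules, by 7.6 kcal/mol, both in electronic energy in the gas phase. Likewise, set against B3LYP-D3(BJ)/def2-SVP, ωB97X-D/def2-SVP//B3LYP-D3(BJ)/def2-SVP raises the barrier, counted from the separated molecules, by 3.0 kcal/mol, both in electronic energy in the gas phase.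

What does a surrounding medium change? In the polar case, going from the gas phase to the SMD (solvation model based on density) continuum model of acetonitrile at B3LYP-D3(BJ)/def2-SVP, in electronic energy, raises the barrier, counted from the separated molecules, by 1.2 kcal/mol. For the other medium, going from the gas phase to a conductor-like polarizable continuum model of toluene at B3LYP-D3(BJ)/def2-SVP, in electronic energy, moves the barrier, counted from the separated molecules, by 0.8 kcal/mol, which counts as about the same.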